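The bonds at stake in `Cl[Si:8]Cl.Fc1ccc([SiH3:3])cc1>>Fc1ccc([SiH2:3][SiH:8](Cl)Cl)cc1` are three: Si8-Si3 forms, Si8-H3 forms and Si3-H3 breaks. The step drawn here, read from left to right, is an insertion of a silylene into the Si-H bond of a hydrosilane. On the left, Si8 carries two chlorine atoms and nothing else; on the right, it carries those two chlorine atoms, Si3 and H3. Si3 stays bonded to the fluorinated benzene ring and to two further hydrogen atoms, so H3 is the one atom that changes partner. None of the three bonds touches the ring, the fluorine atom or the silicon-chlorine bonds. How high is the barrier of this step? What becomes of that figure when the kind of energy changes, and what becomes of it when the level of theory changes on the same geometries?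

What follows is electronic energy at ωB97M-V/def2-TZVP on geometries from B3LYP-D3(BJ)/def2-SVP in the gas phase, with each barrier counted from the separated molecules, wherever nothing else is named. The saddle point stands at a 15.3 kcal/mol barrier in electronic energy above the separated molecules at ωB97M-V/def2-TZVP//B3LYP-D3(BJ)/def2-SVP in the gas phase. What does the zero-point energy do to this figure? The calculation places the same saddle point at a 15.7 kcal/mol barrier in electronic energy with zero-point energy above the separated molecules at ωB97M-V/def2-TZVP//B3LYP-D3(BJ)/def2-SVP in the gas phase. Going from electronic energy to electronic energy with zero-point energy at B3LYP-D3(BJ)/def2-SVP in the gas phase moves the barrier, counted from the separated molecules, by 0.4 kcal/mol: the two values count as about the same.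

The enthalpy of activation is the enthalpy of the saddle point minus that of the separated reactants, with thermal energy at the chosen temperature included beside the zero-point term. For this step it amounts to a 15.2 kcal/mol barrier in enthalpy above the separated molecules at ωB97M-V/def2-TZVP//B3LYP-D3(BJ)/def2-SVP in the gas phase. Going from electronic energy to enthalpy at B3LYP-D3(BJ)/def2-SVP in the gas phase moves the barrier, counted from the separated molecules, by 0.1 kcal/mol: the two values count as about the same.

Free energy is the next kind on the way. The step now carries a 27.6 kcal/mol barrier in free energy (harmonic, 1 atm) above the separated molecules at ωB97M-V/def2-TZVP//B3LYP-D3(BJ)/def2-SVP in the gas phase. Going from electronic energy to free energy (harmonic, 1 atm) at B3LYP-D3(BJ)/def2-SVP in the gas phase raises the barrier, counted from the separated molecules, by 12.3 kcal/mol. How much hangs on the treatment of the low modes? Here the saddle point stands at a 28.7 kcal/mol barrier in free energy (low modes after Grimme, 1 atm) above the separated molecules at ωB97M-V/def2-TZVP//B3LYP-D3(BJ)/def2-SVP in the gas phase. And the standard state? A change of standard state brings a 26.8 kcal/mol barrier in free energy (low modes after Grimme, 1 M) above the separated molecules at ωB97M-V/def2-TZVP//B3LYP-D3(BJ)/def2-SVP in the gas phase. Its harmonic counterpart is a 25.7 kcal/mol barrier in free energy (harmonic, 1 M) above the separated molecules at ωB97M-V/def2-TZVP//B3LYP-D3(BJ)/def2-SVP in the gas phase.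

The geometries now stay fixed while the level of theory varies. How far apart do the levels stand on one set of structures? The barrier in electronic energy above the separated molecules in the gas phase, always with the saddle point and the minima on both sides as optimised at B3LYP-D3(BJ)/def2-SVP, comes to 15.5 kcal/mol at B3LYP-D3(BJ)/def2-SVP, 14.5 kcal/mol at B3LYP-D3(BJ)/def2-TZVP, 8.1 kcal/mol at PBE0-D3(BJ)/def2-TZVP, 14.6 kcal/mol at ωB97X-D/6-311+G(d,p) and 15.3 kcal/mol at ωB97M-V/def2-TZVP. From B3LYP-D3(BJ)/def2-SVP to PBE0-D3(BJ)/def2-TZVP//B3LYP-D3(BJ)/def2-SVP the barrier, counted from the separated molecules, falls by 7.4 kcal/mol; both barriers are in electronic energy in the gas phase. On the same comparison, from B3LYP-D3(BJ)/def2-SVP to ωB97X-D/6-311+G(d,p)//B3LYP-D3(BJ)/def2-SVP the barrier, counted from the separated molecules, moves by 0.9 kcal/mol: the two values count as about the same; both barriers are in electronic energy in the gas phase.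

Beyond the saddle point, the path runs on to the structure with Si8-Si3 and Si8-H3 in place. The step has a reaction energy that comes to -27.5 kcal/mol in electronic energy between the minima at the two ends of the path at ωB97M-V/def2-TZVP//B3LYP-D3(BJ)/def2-SVP in the gas phase. Its path has a reaction energy that comes to -25.7 kcal/mol in electronic energy between the minima at the two ends of the path at B3LYP-D3(BJ)/def2-SVP in the gas phase.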